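Which bonds have to be made and broken in `Clc1cccc([C@H:1]2[CH2:7][C@H:5]3[CH:6]=[CH:9][C@@H:3]2[CH:10]=[CH:4]3)c1>>Clc1cccc([CH:1]=[CH2:7])c1.[cH:5]1[cH:6][cH:9][cH:3][cH:10][cH:4]1`, read from left to right, and what are the molecules on each side?

Start with the labels: C5-C7 breaks and C3-C1 breaks. No pair of atoms is joined on the right side that was unjoined on the left. C1-C7 rises to a double bond.

As drawn, from left to right, this step is a retro-Diels-Alder loss of an alkene from a bicyclooctadiene to an arene.

Now take the left side atom by atom. The reactant, `Clc1cccc([C@H:1]2[CH2:7][C@H:5]3[CH:6]=[CH:9][C@@H:3]2[CH:10]=[CH:4]3)c1`, has two bridgehead carbons joined by three bridges of two carbons each. The bridgeheads are C3 and C5, and each carries one hydrogen. One bridge is C6-C9 and another is C10-C4; both of these are drawn double, with one hydrogen on each carbon. The third bridge is the saturated pair C1 and C7, with C1 bonded to C3 and C7 bonded to C5. C7 is a methylene carbon with two hydrogens. C1 carries one hydrogen and a chlorophenyl ring, in which the chlorine stands meta to C1. C1, C3 and C5 are drawn as stereocentres.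

The right side has two separate molecules. The first, `Clc1cccc([CH:1]=[CH2:7])c1`, is a chlorostyrene, and C1 and C7 are its vinyl group, with C7 as the methylene end. The second, `[cH:5]1[cH:6][cH:9][cH:3][cH:10][cH:4]1`, is benzene, a ring of six carbons with one hydrogen on each. Its atoms, in ring order, are C5, C6, C9, C3, C10 and C4. Neither molecule on the right side has a stereocentre.

All energies are electronic energies in the gas phase; one set of geometries, optimised at B3LYP-D3(BJ)/def2-SVP, serves both levels; reaction energies are differences between the separate, relaxed molecules of the two sides. This step's reaction energy reads -18.6 kcal/mol at B3LYP/def2-SVP and -8.4 kcal/mol at B3LYP-D3(BJ)/def2-SVP; the shift is +10.2 kcal/mol. Among the 149 steps counted for this class, the median shift is +8.0 kcal/mol and eight of ten fall between +7.2 kcal/mol and +9.4 kcal/mol; among those counted, this step lies over that span. For a further step of this class, the class's rule gives that step's reaction energy at B3LYP-D3(BJ)/def2-SVP as the one at B3LYP/def2-SVP plus 8.0 kcal/mol, give or take 1.4 kcal/mol, that span's farthest reach from its median; what the margin covers is the shift's spread among the counted steps, not the error of either level. On this step: -18.6 kcal/mol plus 8.0 kcal/mol gives -10.6 kcal/mol, against -8.4 kcal/mol at B3LYP-D3(BJ)/def2-SVP, 2.2 kcal/mol away, outside the margin.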